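`c1ccc(O[C@@H:2]([CH2:9][CH:6]=[CH2:3])[CH:7]=[CH2:5])cc1>>c1ccc(O/[CH:2]=[CH:7]\[CH2:5][CH2:3][CH:6]=[CH2:9])cc1`

`CC(C)O[C@H:2]([CH2:9][CH:6]=[CH2:3])[CH:7]=[CH2:5]>>CC(C)O/[CH:2]=[CH:7]\[CH2:5][CH2:3][CH:6]=[CH2:9]`

One class holds both reactions shown: taken from left to right as drawn, either one is a Cope rearrangement.

The one change between the two structures is the group on C2: a phenoxy group in the phenoxy member, an isopropoxy group in the isopropoxy member. The left-hand side of each reaction is an open-chain ether. Its C2 carries that group, a hydrogen, a vinyl unit made of C7 and C5, and an allyl unit running from C9 through C6 to C3. The right-hand side is an open-chain enol ether, with six carbons in the order C2, C7, C5, C3, C6, C9. In both members the right-hand side has the new bond C3-C5, and C9-C2 is lost. C2-C7 and C6-C9 rise to double bonds, while C3-C6 and C7-C5 drop to single bonds. The oxygen of the changed group is bound directly to C2 on both sides, so the group sits on an atom whose bonds change. On the left-hand side, C2 is one end of the lost bond C9-C2; on the right-hand side, it is one end of the double bond C2-C7. The phenyl ring and the isopropyl carbons lie further off, beyond that oxygen.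

Which member has the lower, that is the more negative, reaction energy is said only for differences above 1.0 kcal/mol; the four reaction energies are electronic energies, computed for the gas phase; either member's reaction energy is a difference between the reactant and the product, each at its lowest located minimum: right-hand side less left-hand side; structures are not part of the comparison: reactants and products are those optimised at B3LYP-D3(BJ)/def2-SVP for both levels.

For the reaction energy at B3LYP/def2-SVP the calculation returns -3.1 kcal/mol for the phenoxy member and -4.4 kcal/mol for the isopropoxy member: a difference of 1.3 kcal/mol, and the isopropoxy member lies lower.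

The reaction energies at B3LYP-D3(BJ)/def2-SVP are -3.9 kcal/mol (the phenoxy member) and -4.8 kcal/mol (the isopropoxy member), 0.9 kcal/mol from each other: no lower member is named.

The difference, the isopropoxy member's reaction energy less the phenoxy member's, is itself a reaction energy: that of a formal exchange, the isopropoxy member's reaction run forwards and the phenoxy member's run backwards.

From B3LYP/def2-SVP to B3LYP-D3(BJ)/def2-SVP, -0.8 kcal/mol is the shift of the phenoxy member's reaction energy and -0.4 kcal/mol that of the isopropoxy member's; that takes the difference from -1.3 kcal/mol to -0.9 kcal/mol: a change of 0.4 kcal/mol.

Within the class (249 counted pairs from 192 reactions), by size, reaction energies shift by 1.2 kcal/mol in the median and differences change by 0.9 kcal/mol; eight in ten differences change by no more than 1.7 kcal/mol; a lower member is named at B3LYP/def2-SVP in 201 pairs; at B3LYP-D3(BJ)/def2-SVP that member stays lower in 160, gives way in 2, and the call is too close in 39; this pair was itself counted.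

For one more pair from the class, the difference at B3LYP-D3(BJ)/def2-SVP can be put equal to the one at B3LYP/def2-SVP, a rule that is off by 1.7 kcal/mol or less eight times out of ten; in 160 of the 201 ranked pairs the lower member stays the same; single reaction energies are shifted more, but less than twice as much: 1.2 kcal/mol against 0.9 kcal/mol in the median; the accuracy of either level is not what these counts test.

In this pair the difference changes by 0.4 kcal/mol, within the rule's 1.7 kcal/mol; at B3LYP/def2-SVP the lower reaction energy belongs to the isopropoxy member; at B3LYP-D3(BJ)/def2-SVP the call is too close.

How often such an estimate holds was counted on some computed cases of the class; for further cases it may hold less often.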